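What sits on the reacting atoms? In `CC[S@@:7]([CH2:6][CH3:5])=[N:1]C(=O)c1ccncc1>>[CH2:5]=[CH2:6].CC[S:7][NH:1]C(=O)c1ccncc1`, S7 bears two ethyl groups and a double bond to N1, and N1 carries a carbonyl group attached to a pyridine ring. C6 is the methylene carbon of one ethyl group and is bonded to S7. Next to it, C5 is the methyl carbon of that group and holds H5. What has to change between the two sides? H5-N1 forms, H5-C5 breaks, C6-S7 breaks, S7-N1 drops to a single bond, and C5-C6 rises to a double bond. The second ethyl group stays on sulfur.

As drawn, from left to right, this step is a syn elimination of a sulfilimine over five centres, the nitrogen taking the beta hydrogen, giving an alkene and a sulfenamide.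

What has to be known before any barrier for this step is quoted? The level, to begin with. The saddle point and the minima on both sides were optimised at B3LYP-D3(BJ)/def2-SVP, and each other level named below is a single point on those geometries. How high is the barrier at each level, and how far apart do the levels stand for this one saddle point? Those questions stay open until the numbers are in. Here the level is B3LYP-D3(BJ)/def2-SVP in the gas phase, energies are told in electronic energy and a barrier is measured from the reactant at its lowest located minimum, save where something else is named. On that footing, the calculation finds a 26.1 kcal/mol barrier in electronic energy above the reactant at its lowest located minimum at B3LYP-D3(BJ)/def2-SVP in the gas phase.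

What comes from a different functional on the same basis set? That single point gives a 28.3 kcal/mol barrier in electronic energy above the reactant at its lowest located minimum at PBE0-D3(BJ)/def2-SVP//B3LYP-D3(BJ)/def2-SVP in the gas phase. And with functional and basis set both replaced? Here the step has a 35.7 kcal/mol barrier in electronic energy above the reactant at its lowest located minimum at M06-2X/def2-TZVP//B3LYP-D3(BJ)/def2-SVP in the gas phase. Two levels remain, sharing one functional and differing in basis set. The first of them assigns a 32.9 kcal/mol barrier in electronic energy above the reactant at its lowest located minimum at ωB97X-D/6-311+G(d,p)//B3LYP-D3(BJ)/def2-SVP in the gas phase. The second assigns a 36.0 kcal/mol barrier in electronic energy above the reactant at its lowest located minimum at ωB97X-D/def2-TZVP//B3LYP-D3(BJ)/def2-SVP in the gas phase.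

What about the two ends of the step, with the alkene and the sulfenamide apart from each other? The optimisation's own level gives a reaction energy that comes to 3.0 kcal/mol in electronic energy between the separate, relaxed molecules of the two sides at B3LYP-D3(BJ)/def2-SVP in the gas phase. Beside it stands a reaction energy that comes to 7.8 kcal/mol in electronic energy between the separate, relaxed molecules of the two sides at PBE0-D3(BJ)/def2-SVP//B3LYP-D3(BJ)/def2-SVP in the gas phase. Next comes a reaction energy that comes to 5.9 kcal/mol in electronic energy between the separate, relaxed molecules of the two sides at M06-2X/def2-TZVP//B3LYP-D3(BJ)/def2-SVP in the gas phase. The last two entries are a reaction energy that comes to 2.7 kcal/mol in electronic energy between the separate, relaxed molecules of the two sides at ωB97X-D/6-311+G(d,p)//B3LYP-D3(BJ)/def2-SVP in the gas phase and a reaction energy that comes to 6.6 kcal/mol in electronic energy between the separate, relaxed molecules of the two sides at ωB97X-D/def2-TZVP//B3LYP-D3(BJ)/def2-SVP in the gas phase.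

One question is left: how far does each barrier stand from the one at the level of the geometries? Taking the levels in the same order, in electronic energy in the gas phase, the change from B3LYP-D3(BJ)/def2-SVP to PBE0-D3(BJ)/def2-SVP//B3LYP-D3(BJ)/def2-SVP raises the barrier, counted from the reactant at its lowest located minimum, by 2.2 kcal/mol. For the next level, in electronic energy in the gas phase, the change from B3LYP-D3(BJ)/def2-SVP to M06-2X/def2-TZVP//B3LYP-D3(BJ)/def2-SVP raises the barrier, counted from the reactant at its lowest located minimum, by 9.6 kcal/mol. The third single point brings this answer: in electronic energy in the gas phase, the change from B3LYP-D3(BJ)/def2-SVP to ωB97X-D/6-311+G(d,p)//B3LYP-D3(BJ)/def2-SVP raises the barrier, counted from the reactant at its lowest located minimum, by 6.8 kcal/mol. For the fourth, in electronic energy in the gas phase, the change from B3LYP-D3(BJ)/def2-SVP to ωB97X-D/def2-TZVP//B3LYP-D3(BJ)/def2-SVP raises the barrier, counted from the reactant at its lowest located minimum, by 9.9 kcal/mol.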